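`C[c:4]1[n:7][n:9][n:3](-c2cccnc2)[n:1]1`

A methyl group sits on C4 and a pyridine ring on N3 in the step `C[c:4]1[n:7][n:9][n:3](-c2cccnc2)[n:1]1>>C[C:4]#[N+:1][N-:3]c1cccnc1.[N:7]#[N:9]`. The step drawn here, read from left to right, is a loss of dinitrogen from a 2,5-disubstituted tetrazole to a nitrile imine. The tetrazole `C[c:4]1[n:7][n:9][n:3](-c2cccnc2)[n:1]1` is a five-membered ring of one carbon and four nitrogen atoms, and the atoms run round it in the order C4, N7, N9, N3, N1. C4 is the sole ring carbon; besides the methyl group it carries N7 and N1 as neighbours, and it bears no hydrogen. N3 carries the pyridine ring through a carbon atom that stands one ring atom away from the pyridine nitrogen, and its ring neighbours are N9 and N1. The two substituted ring atoms are linked on one side through N1 alone and on the other through the pair N7 and N9. N1 bears no group, and neither does N7 or N9. Of the five ring bonds, two break in this step: C4-N7 and N3-N9. Both lie on the side of the pair, one at each end of it. The pair N7 and N9 leaves as `[N:7]#[N:9]`, and the bond between them, N9-N7, is the triple bond of dinitrogen in the product. No new bond joins atoms that were apart in the tetrazole. What remains is the open chain `C[C:4]#[N+:1][N-:3]c1cccnc1`, in which C4 is joined to N1 and N1 to N3. Read along the chain, the atoms run from the methyl group through C4, N1 and N3 to the pyridine ring. The methyl group is still on C4 and the pyridine ring still on N3. C4-N1 is drawn there as a triple bond, N1 bears a formal positive charge and N3 a formal negative charge. The two formal charges cancel, so the chain is neutral as drawn, as are the tetrazole and dinitrogen. The pyridine ring is drawn unchanged on both sides, and its nitrogen atom stands in none of the changing bonds. The reactant is one molecule and the products are two. Energies are electronic, at B3LYP-D3(BJ)/def2-SVP in the gas phase, counted from the minimum at the reactant end of the path; how far a bond has come means the share made of its change in Wiberg bond order between the path's two ends. 37.7 kcal/mol up to the saddle point, +17.0 kcal/mol from end to end of the path. The saddle point in numbers: C4-N7 1.78 Å (bond order 0.53) and N3-N9 2.19 Å (bond order 0.31). On the mean the two breaking bonds have come 68% of their way at the saddle point; the 74 steps of its class computed alike show a median of 68%, eight of ten between 67% and 71%: this step lies at that median. Halved at the median of their reaction energies, +20.4 kcal/mol, these steps show a median of 68% at the saddle points of the less uphill half and of 69% in the other half: within a point of each other: in this class the two halves do not part; this step is of the less uphill half. Beside two other classes computed alike, from the most downhill on, each with its median reaction energy and the median of how far the bonds have come at its saddle points: a 1,3-dipolar cycloaddition of a nitrile oxide to an alkene, 1,461 steps: -34.6 kcal/mol, 26%; a transfer of two hydrogens from formic acid to an imine, drawn as one step, 37 steps: -17.3 kcal/mol, 50%; this step's class, 74 steps: +20.4 kcal/mol, 68%. In this step's class the bonds have come within 3 points of the class's median in eight of ten or more of the steps: so much to allow for on a next step of the class. At the more reliable ωB97M-V/def2-TZVP the median reaction energy for the 1,3-dipolar cycloaddition of a nitrile oxide to an alkene would be about -45 kcal/mol in place of -34.6 kcal/mol.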